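The reactant `[H]/N=[C:5](/CN)[C:6](=[O:3])[NH:2]O` can be read as three groups hung on one carbon. C5 is the carbon of an imine whose nitrogen carries a hydrogen; it also bears an aminomethyl group and the carbonyl carbon C6. C6 is doubly bonded to O3 and singly bonded to N2, and N2 in turn carries a hydrogen and a hydroxyl group. In the labelled form the step is `[H]/N=[C:5](/CN)[C:6](=[O:3])[NH:2]O>>[O+:3]#[C-:6].[H]/N=[C:5](/CN)[NH:2]O`. Carbon monoxide, `[C-:6]#[O+:3]`, is cut out of the chain, and what is left, `[H]/N=[C:5](/CN)[NH:2]O`, has N2 attached directly to C5. Three bonds are redrawn: N2-C5 forms, C6-C5 breaks, and N2-C6 breaks. The three atoms N2, C5 and C6 make up the three-membered ring of reacting atoms at the transition state.

A forecaster who saw only these structures reasoned as follows. It reasoned that N2 is the only atom placed to reach the imine carbon, and that N2 would bridge toward C5 while C6 slides out. Of the two bonds to C6, the forecaster expected C6-C5 to give way before N2-C6. It thought the carbon-carbon bond the weaker of the two, and it thought the amide bond was stiffened by conjugation with the carbonyl group. From this the forecaster pictured a path in two stages, with the bridging and the stretching of C6-C5 expected to come ahead of the release of N2-C6. The forecaster argued that much reorganisation of heavy atoms would be needed before the conjugation of the product could be felt, so the transition state should lie late. The forecaster judged that an extrusion through three centres should be costly, and it committed to a barrier on that reasoning.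

Two conventions are needed to follow the path. On the descriptors, by bond order is meant the Wiberg bond order in the IAO basis, by charge the IAO charge. On the energies, barriers are counted from the minimum at the reactant end of the path; unless something else is named they are given in electronic energy, in the gas phase, at B3LYP-D3(BJ)/def2-SVP.

The place to look on the way up is the triangle itself, with all three of its sides still in contact: 51% into the stretch of the path in which the bonds change, the electronic energy at B3LYP-D3(BJ)/def2-SVP in the gas phase stands at 64.9 kcal/mol above the minimum at the reactant end of the path; N2-C5 is 1.81 Å long (bond order 0.44), C6-C5 is 1.45 Å long (0.99), N2-C6 is 1.69 Å long (0.64). What matters next is where the top of the profile lies within the stretch, and here the transition state comes at 65% of the stretch of the path in which the bonds change. The climb to that point comes out as a barrier of 72.7 kcal/mol in electronic energy above the minimum at the reactant end of the path at B3LYP-D3(BJ)/def2-SVP in the gas phase. A single-point refinement on the same geometry yields a barrier of 70.8 kcal/mol in electronic energy above the minimum at the reactant end of the path at ωB97M-V/def2-TZVP//B3LYP-D3(BJ)/def2-SVP in the gas phase. Regarding the height, the blind forecast of 50.0 kcal/mol for the barrier in electronic energy above the minimum at the reactant end of the path at B3LYP-D3(BJ)/def2-SVP in the gas phase lies 22.7 kcal/mol under the calculated value.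

How the two breaking bonds stand relative to one another at the top is stated directly by the calculation: at the transition state, C6-C5 is less advanced than N2-C6. The same bond can be set against the forming one, where along the path C6-C5 lags behind N2-C5. For the sequence of the two cleavages, the blind forecast that C6-C5 would change before N2-C6 along the path does not hold: along the path C6-C5 lags behind N2-C6. The forecast that the transition state would be late does not hold: judged by how far the bond changes have come, the transition state is central. On the form of the profile, the forecast that the path would run in two stages does not hold: the path has a single stage.

What remains is the product end, where carbon monoxide stands apart from the new amidine-type fragment: 100% into the stretch of the path in which the bonds change, the electronic energy at B3LYP-D3(BJ)/def2-SVP in the gas phase stands at 23.2 kcal/mol above the minimum at the reactant end of the path; N2-C5 is 1.40 Å long (bond order 1.09), C6-C5 is 2.32 Å long (0.07), N2-C6 is 2.57 Å long (0.05).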